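Student: Which bonds have to be made and broken in `C=[C:9]=[C:7](C)C.N=[C:5]=[O:6]>>[H]/N=[C:5]1/[O:6][C:7](C)(C)[C:9]1=C`, and what barrier do I allow for a step like it?

Tutor: The steps classed with this one are steps that start from two molecules, taken from a public data set and computed anew; they share one pattern of bonds with it: a carbon-carbon bond forms, a carbon-oxygen bond forms, a carbon-carbon double bond becomes a single bond and a carbon-oxygen double bond becomes a single bond. For the class it counts which bonds change and which of them share an atom, nothing else in the molecules; no member has more than 10 non-hydrogen atoms.

Two bonds are made here, C9-C5 and C7-O6. Nothing breaks outright: C7-C9 drops to a single bond, and C5-O6 drops to a single bond. One molecule, `C=[C:9]=[C:7](C)C`, is a chain of three carbons joined by two double bonds. C9 is the middle carbon of that chain, with a methylene end on one side and C7 on the other, and it bears no hydrogen. C7 bears two methyl groups. The other molecule, `N=[C:5]=[O:6]`, is isocyanic acid. C5 is its middle atom, doubly bonded to O6 on one side and to a nitrogen on the other, and that nitrogen bears one hydrogen. O6 has no other neighbour. At the saddle point the reacting atoms form a ring of four atoms. The product has a new four-membered ring of one oxygen and three carbons. C7 now bears O6 and its two methyl groups, while C9 and C5 each carry a double bond outside the ring, C9 to the methylene carbon and C5 to the nitrogen.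

On geometries from B3LYP-D3(BJ)/def2-SVP throughout: electronic energies in the gas phase, with barriers from the separated molecules. Between B3LYP-D3(BJ)/def2-SVP and ωB97M-V/def2-TZVP this step's barrier moves by +5.1 kcal/mol: from 40.3 kcal/mol to 45.4 kcal/mol. Of its class 193 steps are computed alike: for them that move has a median of +1.0 kcal/mol, and eight of ten lie between -0.5 kcal/mol and +3.1 kcal/mol: this step lies over the upper end of that span. The class's median move, +1.0 kcal/mol, is smaller than the allowance, so it is the allowance that counts; for a next step of this class computed alike, add the class's median to its barrier at B3LYP-D3(BJ)/def2-SVP and allow 2.1 kcal/mol either way for the barrier at ωB97M-V/def2-TZVP: the sum lay that near in eight of ten or more of the steps counted. Left as it stands, this step's 40.3 kcal/mol at B3LYP-D3(BJ)/def2-SVP lies 5.1 kcal/mol from its barrier at ωB97M-V/def2-TZVP; the sum with the median, 41.3 kcal/mol, is 4.1 kcal/mol off, outside the allowance. The 193 steps counted include this step.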